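`CCO[C@@H:8]([O:1][CH:5]=[CH2:6])[CH:9]=[CH2:2]`

The bond to be made is C6-C2 and the bond to be broken is O1-C8: C6-C2 forms between the two methylene ends of the reactant, and O1-C8 breaks at its acetal carbon. The step as drawn is `CCO[C@@H:8]([O:1][CH:5]=[CH2:6])[CH:9]=[CH2:2]>>CCO/[CH:8]=[CH:9]\[CH2:2][CH2:6][CH:5]=[O:1]`. The reactant, `CCO[C@@H:8]([O:1][CH:5]=[CH2:6])[CH:9]=[CH2:2]`, is an open chain with no ring. C8 is its stereocentre and carries four different substituents: a hydrogen, an ethoxy group, the oxygen O1 and the vinyl group made up of C9 and C2. O1 is also bonded to C5, and C5 is doubly bonded to the methylene carbon C6, so O1 carries a second vinyl group. C5 and C9 each bear one hydrogen. Apart from hydrogen, the ethoxy group on C8 is the one substituent on the reacting atoms.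

Four further bonds change their order in the same step. C5-O1 rises to a double bond, and C8-C9 rises to a double bond. C6-C5 drops to a single bond, and C9-C2 drops to a single bond. The six atoms O1, C5, C6, C2, C9 and C8 make up the ring of the transition state, which has a boat shape.

The product, `CCO/[CH:8]=[CH:9]\[CH2:2][CH2:6][CH:5]=[O:1]`, is again an open chain with no ring, with an aldehyde group at one end and an enol ether at the other. O1 is now the carbonyl oxygen of the aldehyde group, on C5, which keeps its hydrogen. C5 is joined to C9 through the two methylene carbons C6 and C2. The ethoxy group stays on C8, which now bears one hydrogen and is no longer a stereocentre. The ethoxy group and the methylene carbon C2 stand on the same side of the new double bond as drawn.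

41 reactions that we have computed ourselves make up a card of this reaction's class: each, as drawn, a Claisen-type [3,3]-sigmatropic rearrangement of an allyl vinyl or allyl aryl ether, sulfide or amine, each with a path that joins its two ends; all of them are computed here along the path that passes through a boat-shaped saddle point and forms the new stereogenic double bond in the (Z) form, and start from a 4-substituted allyl vinyl ether. A barrier counts from the minimum at the reactant end of the path; all energies are electronic, at ωB97M-V/def2-TZVP//B3LYP-D3(BJ)/def2-SVP in the gas phase. Eight of ten barriers of the card lie between 31.5 kcal/mol and 34.2 kcal/mol; the median is 32.3 kcal/mol. How far such an estimate carries, the members show: left out in turn and given the median of the others, they are missed by 1.2 kcal/mol on the mean; for 90% of them the estimate lies within two kcal/mol. Made without this reaction, the estimate is 32.3 kcal/mol. Calculated, the barrier is 31.3 kcal/mol. Against the card's middle eight tenths this barrier lies under the span's lower end. The estimate came out 1.0 kcal/mol too high, a miss about as large as the card's mean error of 1.2 kcal/mol. At the saddle point, C6-C2: between 2.44 Å and 2.56 Å in eight of ten of the card's reactions, 2.50 Å by the card's estimate, 2.53 Å in the calculation; O1-C8: between 1.98 Å and 2.06 Å in eight of ten of the card's reactions, 2.01 Å by the card's estimate, 2.08 Å in the calculation. Judged by how far the bond changes have come, the transition state is central.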